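Which bonds change in `C[C:9]([O:2][CH2:8][C:1](c1cccc(Cl)c1)=[CH2:4])=[S:7]>>C[C:9](=[O:2])[S:7][CH2:4][C:1](c1cccc(Cl)c1)=[CH2:8]`, and what does the calculation give for the barrier of this step?

The bond S7-C4 has to be made and the bond O2-C8 has to be broken. The step drawn here, read from left to right, is a concerted [3,3] rearrangement of an O-allylic thiono compound to the S-allylic thiolo compound. Let us take the reactant piece by piece. C9 carries a methyl group, is double-bonded to S7 and singly bonded to O2. O2 links on to the methylene carbon C8, and C8 is joined to C1. C1 carries a benzene ring with a chlorine meta to the point of attachment, and it is double-bonded to the terminal methylene carbon C4. In the product, C9-O2 rises to a double bond and S7-C9 drops to a single bond, with S7 now linking C9 to C4. At the other end, C8-C1 rises to a double bond and C1-C4 drops to a single bond, with C8 now the terminal methylene carbon. At the saddle point the reacting atoms S7, C9, O2, C8, C1 and C4 form a ring of six atoms, in a chair.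

Geometries from B3LYP-D3(BJ)/def2-SVP; on them electronic energies in the gas phase, barriers from the reactant at its lowest located minimum. Between B3LYP-D3(BJ)/def2-SVP and B3LYP-D3(BJ)/def2-TZVP this step's barrier moves by -2.2 kcal/mol: from 29.1 kcal/mol to 26.9 kcal/mol. For that change the class's median is -1.4 kcal/mol over 201 steps computed alike; eight of ten lie between -2.1 kcal/mol and -0.8 kcal/mol; this step lies under the lower end of that span. For a next step computed alike expect the barrier at B3LYP-D3(BJ)/def2-TZVP within 0.7 kcal/mol of its barrier at B3LYP-D3(BJ)/def2-SVP plus the class's median: the sum lay that near in eight of ten or more of the steps counted. Taken as it is, this step's barrier at B3LYP-D3(BJ)/def2-SVP misses the one at B3LYP-D3(BJ)/def2-TZVP by 2.2 kcal/mol; with the median added the sum reads 27.7 kcal/mol and misses by 0.8 kcal/mol: outside the allowance. This step is itself among the 201 steps counted.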